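What can be read off the drawings before any number is asked for? The diene `C[C:5]1=[CH:2]C[CH:8]=[CH:1]1` is a five-membered ring with a methyl group on C5, one of the two inner diene carbons; C5 is bonded to C2 and C1, and a methylene group links the termini C2 and C8. The alkene `[CH2:7]=[CH:4]C#N` carries a cyano group on C4, while C7 is a plain methylene end. In the product `C[C:5]1=[CH:1][C@@H:8]2C[C@H:2]1[CH2:7][C@H:4]2C#N` C2-C7 forms and C8-C4 forms, C5-C1 rises to a double bond, and C2-C5, C1-C8 and C7-C4 each drop to a single bond. The reacting atoms make a ring of six at the saddle point, in the exo shape.

How high should the climb be? The forecaster reasoned that the ring keeps the diene ready for reaction, so that no price for turning it would be paid. It thought that the methyl group would help slightly, and that the cyano group would make the alkene a good partner. The barrier was expected to lie in the usual range of such cycloadditions. For the reaction energy the forecaster argued that two pi bonds traded for two sigma bonds should release much energy, and that the bicyclic frame would trim the gain.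

A barrier means nothing until its terms are fixed: energies are given in electronic energy at ωB97M-V/def2-TZVP//B3LYP-D3(BJ)/def2-SVP in the gas phase, unless something else is named, and a barrier is counted from the separated molecules. In those terms the saddle point stands at a 13.5 kcal/mol barrier in electronic energy above the separated molecules at ωB97M-V/def2-TZVP//B3LYP-D3(BJ)/def2-SVP in the gas phase. On the height of the climb, the blind forecast of 16.0 kcal/mol for the barrier in electronic energy above the separated molecules at ωB97M-V/def2-TZVP//B3LYP-D3(BJ)/def2-SVP in the gas phase came out 2.5 kcal/mol too high. The blind forecast of -33.0 kcal/mol for the reaction energy in electronic energy between the separate, relaxed molecules of the two sides at ωB97M-V/def2-TZVP//B3LYP-D3(BJ)/def2-SVP in the gas phase came out 0.1 kcal/mol too low, which counts as a hit.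

What does the kind of energy do to this figure? With vibrations at rest included, the calculation has a 15.5 kcal/mol barrier in electronic energy with zero-point energy above the separated molecules at ωB97M-V/def2-TZVP//B3LYP-D3(BJ)/def2-SVP in the gas phase. The thermal terms then lead to a 14.7 kcal/mol barrier in enthalpy above the separated molecules at ωB97M-V/def2-TZVP//B3LYP-D3(BJ)/def2-SVP in the gas phase. The next kind is a 28.0 kcal/mol barrier in free energy (harmonic, 1 atm) above the separated molecules at ωB97M-V/def2-TZVP//B3LYP-D3(BJ)/def2-SVP in the gas phase. Treating the soft vibrations differently yields a 28.4 kcal/mol barrier in free energy (low modes after Grimme, 1 atm) above the separated molecules at ωB97M-V/def2-TZVP//B3LYP-D3(BJ)/def2-SVP in the gas phase. The standard state of a free energy for dissolved species is a concentration of one mole per litre for each of them, in place of a gas at one atmosphere. On that footing the computed value is a 26.1 kcal/mol barrier in free energy (harmonic, 1 M) above the separated molecules at ωB97M-V/def2-TZVP//B3LYP-D3(BJ)/def2-SVP in the gas phase.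

And what does the method do? With the geometries untouched, keeping the structures of the saddle point and of the minima on both sides as B3LYP-D3(BJ)/def2-SVP gave them, the barrier in electronic energy above the separated molecules in the gas phase is 8.0 kcal/mol at B3LYP-D3(BJ)/def2-SVP, 11.0 kcal/mol at M06-2X/6-311+G(d,p), 12.8 kcal/mol at M06-2X/def2-TZVP, 14.6 kcal/mol at ωB97X-D/def2-TZVP and 13.5 kcal/mol at ωB97M-V/def2-TZVP. Against the geometry's own method, going from B3LYP-D3(BJ)/def2-SVP to ωB97X-D/def2-TZVP//B3LYP-D3(BJ)/def2-SVP, in electronic energy in the gas phase, raises the barrier, counted from the separated molecules, by 6.6 kcal/mol. What of a surrounding medium? For one continuum, going from the gas phase to the SMD (solvation model based on density) continuum model of acetonitrile at B3LYP-D3(BJ)/def2-SVP, in electronic energy, moves the barrier, counted from the separated molecules, by 0.0 kcal/mol, which counts as about the same. For another, going from the gas phase to the SMD (solvation model based on density) continuum model of toluene at B3LYP-D3(BJ)/def2-SVP, in electronic energy, moves the barrier, counted from the separated molecules, by 0.6 kcal/mol, which counts as about the same.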